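Let us start from what is drawn on the board. The diene `[CH2:6]=[CH:1]/[CH:7]=[CH:2]/C` carries a methyl group on C2, while its other end, C6, is a plain methylene. The aldehyde `[O:5]=[CH:3]C1CC1` has a cyclopropyl ring on the carbonyl carbon C3, next to O5. For the product `C[C@@H:2]1[CH:7]=[CH:1][CH2:6][O:5][C@@H:3]1C1CC1` two new bonds are needed: C2-C3 forms and C6-O5 forms. Inside the diene, C7-C1 rises to a double bond while C6-C1 and C7-C2 drop to single bonds; in the aldehyde, C3-O5 drops to a single bond. The reacting atoms close a ring of six at the transition state, and the approach we follow is the endo one.

What would one say with no computer at hand? The forecaster reasoned that an aldehyde with nothing on it to help should be a reluctant partner for a diene. It reasoned that the cyclopropyl and methyl groups would help slightly and would also get in the way of the forming bonds, and it expected a high barrier. For the reaction energy, the forecaster argued that giving up the carbonyl pi bond should cost some of the driving force, and it expected the ring to lie moderately below the two molecules.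

Now we need a convention: unless something else is named, an energy here is an electronic energy at ωB97M-V/def2-TZVP on geometries from B3LYP-D3(BJ)/def2-SVP in the gas phase, and a barrier is counted from the separated molecules. For our saddle point we write down a barrier in electronic energy above the separated molecules at ωB97M-V/def2-TZVP//B3LYP-D3(BJ)/def2-SVP in the gas phase that comes to 28.3 kcal/mol. The blind forecast of 28.0 kcal/mol for the barrier in electronic energy above the separated molecules at ωB97M-V/def2-TZVP//B3LYP-D3(BJ)/def2-SVP in the gas phase was 0.3 kcal/mol too low, which counts as a hit. As for the energy of the ring against the two molecules, the blind forecast of -15.0 kcal/mol for the reaction energy in electronic energy between the separate, relaxed molecules of the two sides at ωB97M-V/def2-TZVP//B3LYP-D3(BJ)/def2-SVP in the gas phase was 7.2 kcal/mol too high.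

Next we walk through the kinds of energy. With the vibrations in their ground states, going from electronic energy to electronic energy with zero-point energy at B3LYP-D3(BJ)/def2-SVP in the gas phase raises the barrier, counted from the separated molecules, by 2.2 kcal/mol. One column on, going from electronic energy to enthalpy at B3LYP-D3(BJ)/def2-SVP in the gas phase raises the barrier, counted from the separated molecules, by 1.1 kcal/mol. The free energy of activation is the difference in free energy between the saddle point and the starting molecules, the quantity that enters a rate expression. In its plain harmonic form we get a barrier in free energy (harmonic, 1 atm) above the separated molecules at ωB97M-V/def2-TZVP//B3LYP-D3(BJ)/def2-SVP in the gas phase that comes to 44.0 kcal/mol. Treating the low modes differently, we have a barrier in free energy (low modes after Grimme, 1 atm) above the separated molecules at ωB97M-V/def2-TZVP//B3LYP-D3(BJ)/def2-SVP in the gas phase that comes to 44.4 kcal/mol. Changing the standard state as well leaves us with a barrier in free energy (low modes after Grimme, 1 M) above the separated molecules at ωB97M-V/def2-TZVP//B3LYP-D3(BJ)/def2-SVP in the gas phase that comes to 42.5 kcal/mol.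

Last column on the board, the level of theory: keeping the structures of the saddle point and of the minima on both sides as B3LYP-D3(BJ)/def2-SVP gave them, the barrier in electronic energy above the separated molecules in the gas phase is 23.2 kcal/mol at B3LYP-D3(BJ)/def2-SVP, 27.3 kcal/mol at B3LYP-D3(BJ)/def2-TZVP, 28.1 kcal/mol at M06-2X/def2-TZVP, 24.1 kcal/mol at PBE0-D3(BJ)/def2-TZVP and 28.3 kcal/mol at ωB97M-V/def2-TZVP.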